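`N#CC[N:5]=[N+:2]=[N-:1].C[CH:3]=[CH2:4]`

N5, the substituted end of the azide chain, carries a cyanomethyl group: a methylene carbon joins it to the cyano group, which stands outside the bond changes. N2, the middle nitrogen, bears a formal positive charge, and N1, the terminal nitrogen, bears a formal negative charge and no substituent. On the alkene, C3 carries a methyl group and one hydrogen, and C4 is the methylene end. The reaction as drawn is `N#CC[N:5]=[N+:2]=[N-:1].C[CH:3]=[CH2:4]>>C[C@@H:3]1[N:5](CC#N)[N:2]=[N:1][CH2:4]1`. Setting the two sides against each other gives the connections. N5 is joined to C3 in the product, and N1 is joined to C4. The azide brings three atoms in a row and the alkene brings two, and the product holds a ring of five atoms: C3, N5, N2, N1 and C4. N5-C3 and N1-C4 are the new bonds, and both belong to the same step. N5-N2 drops to a single bond, and C3-C4 drops to a single bond. N2-N1 is drawn as a double bond on both sides of the arrow. The formal charges of the azide chain are gone in the product as drawn. The methyl group and the cyanomethyl group stand on neighbouring ring atoms, C3 and N5. At the saddle point the reacting atoms form a ring of five atoms. How high is the barrier of this step? Each number in a solvent rests on single points at the gas-phase geometries, in electronic energy at B3LYP-D3(BJ)/def2-SVP, and is set against the gas phase; the barrier is counted from the complex of the two partners; up to 0.5 kcal/mol counts as about the same. The calculation finds a barrier of 16.8 kcal/mol in the gas phase for this step. In the conductor-like model acetonitrile raises the barrier by 0.2 kcal/mol and toluene raises it by 0.1 kcal/mol: both count as about the same as in the gas phase. C3 is drawn as a stereocentre in the product, with the methyl group, a hydrogen, N5 and C4 on it. In SMD acetonitrile lowers the barrier by 0.3 kcal/mol and toluene lowers it by 0.5 kcal/mol: both count as about the same as in the gas phase. For toluene SMD leaves the barrier 0.6 kcal/mol below the conductor-like model's, the larger of the two gaps between the models. By charge is meant the IAO charge. As drawn, the labelled atoms are N1, N2 and N5 of the azide chain and C3 and C4 of the alkene, and at them N5-C3 and N1-C4 form while N5-N2 and C3-C4 drop to single bonds. The labelled atoms bear 0.27 e less charge, whatever its sign, at the transition state than at the reactant end of the path. In every 100 steps computed alike whose labelled atoms bear over 0.10 e less charge, signs aside, at the transition state, acetonitrile in the conductor-like model lowers the barrier in 31, raises it in 33 and leaves it about the same in 36: this step belongs to the 36 with about the same barrier; in SMD acetonitrile leaves this step's barrier about the same.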